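Start with what hangs on the reacting atoms in the reaction as drawn: `[CH:8]#[N+:9][O-:2].CC[C:7]#[C:5]C(=O)OC>>CC[c:7]1[o:2][n:9][cH:8][c:5]1C(=O)OC`. On the left stands `[CH:8]#[N+:9][O-:2]`, a nitrile oxide with a lone hydrogen on C8. C8 is joined to N9 by a triple bond, N9 carries a formal plus charge, and O2, joined to N9, carries a formal minus charge. The other partner, `CC[C:7]#[C:5]C(=O)OC`, is an alkyne with a different group at each end. C7 carries an ethyl group, and C5 carries the methyl ester through the ester's carbonyl carbon. Neither alkyne carbon bears a hydrogen, and the hydrogen on C8 is the one hydrogen on any reacting atom.

Now join the ends the way the drawing does. C8 bonds to C5, and O2 bonds to C7. Two bonds form, C8-C5 and O2-C7, and nothing leaves: every atom of both partners is still there on the right. N9 and O2 stay joined. Follow the ring of `CC[c:7]1[o:2][n:9][cH:8][c:5]1C(=O)OC` round: C7, O2, N9, C8, C5 and back to C7, five atoms in all, an isoxazole. The ethyl group now stands on C7, next to the ring oxygen O2. The ester stands on C5, between C7 and C8, and stays outside the ring. The hydrogen stays on C8, next to the ring nitrogen N9. C8-N9 and C5-C7 are triple bonds on the left and ring bonds on the right. The formal charges of the nitrile oxide have no counterpart in the product as drawn, which bears none. The bonds within the ethyl and ester groups are drawn the same on both sides. The drawing leaves one thing open: how high the barrier of this step is.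

Each number in a solvent rests on single points at the gas-phase geometries, in electronic energy at B3LYP-D3(BJ)/def2-SVP, and is set against the gas phase; the barrier is counted from the complex of the two partners; up to 0.5 kcal/mol counts as about the same. For this step the calculation gives a barrier of 17.5 kcal/mol in the gas phase. With the conductor-like model, acetonitrile raises the barrier by 0.1 kcal/mol; toluene leaves it unchanged to the tenth of a kcal/mol: both count as about the same as in the gas phase. With SMD, acetonitrile lowers the barrier by 0.4 kcal/mol; toluene leaves it unchanged to the tenth of a kcal/mol: both count as about the same as in the gas phase. For each solvent the two continuum models, the conductor-like one and SMD, give barriers within 0.5 kcal/mol of each other. Charges are IAO charges. The labelled atoms are C8, N9 and O2 of the nitrile oxide and C5 and C7 of the alkyne: at them C8-C5 and O2-C7 form, and the triple bonds C8-N9 and C5-C7 become ring bonds. Signs aside, the labelled atoms bear 0.14 e less charge at the transition state than at the reactant end of the path. Take 100 steps computed alike whose labelled atoms bear over 0.10 e less charge, signs aside, at the transition state: acetonitrile in the conductor-like model lowers the barrier in 31 of them, leaves it about the same in 36 and raises it in 33; this step is among the 36 with about the same barrier; in SMD acetonitrile leaves this step's barrier about the same.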